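Which bonds change in the step `C[S@@:8](=[O:6])[CH2:7][CH2:3]c1ccoc1>>C[S:8][OH:6].c1cc([CH:3]=[CH2:7])co1`, and how high is its barrier?

H3-O6 forms, H3-C3 breaks and C7-S8 breaks, while C3-C7 rises to a double bond and O6-S8 drops to a single bond. The step drawn here, read from left to right, is a sulfoxide syn elimination.

The reactant `C[S@@:8](=[O:6])[CH2:7][CH2:3]c1ccoc1` is a single molecule with a sulfur atom, S8, at one end of a two-carbon chain. S8 carries three groups as drawn: a methyl group, the oxygen O6 by a double bond, and the methylene carbon C7. Its configuration is drawn as defined, and neither S8 nor O6 bears a formal charge. C7 is joined to a further methylene carbon, C3, and C3 is joined to a furan ring. That ring has five atoms, one of them an oxygen. The chain stands on a ring carbon that has no bond to the ring oxygen, and a single ring carbon lies between the two. C3 bears two hydrogens, and H3 is one of them. The atoms that take part are linked in the order O6, S8, C7, C3, H3. The hydrogen H3 passes from carbon to oxygen, and S8 parts from C7. The methyl group on S8 and the furan ring stand outside the list of changing bonds. One molecule gives two. In `C[S:8][OH:6]`, S8 keeps its methyl group and O6, and O6 now bears the former H3. In `[CH2:7]=[CH:3]c1ccoc1`, the new double bond joins C3, which bears the furan ring and one hydrogen, to C7, now a terminal methylene end.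

On geometries from B3LYP-D3(BJ)/def2-SVP throughout: electronic energies in the gas phase, with barriers from the reactant at its lowest located minimum. From B3LYP-D3(BJ)/def2-SVP to B3LYP-D3(BJ)/def2-TZVP this step's barrier goes from 24.1 kcal/mol to 30.3 kcal/mol: by +6.2 kcal/mol. Eight of ten of the 60 steps of its class computed alike show a move between +5.7 kcal/mol and +7.4 kcal/mol, with a median of +6.5 kcal/mol: this step lies inside that span. Add the class's median to a barrier at B3LYP-D3(BJ)/def2-SVP: in eight of ten or more of these steps the sum lay within 0.9 kcal/mol of the barrier at B3LYP-D3(BJ)/def2-TZVP; on a next step of the class allow for as much. This step's own sum, 30.6 kcal/mol, misses its barrier at B3LYP-D3(BJ)/def2-TZVP by 0.3 kcal/mol: within the allowance; taken as it is, the barrier at B3LYP-D3(BJ)/def2-SVP misses that at B3LYP-D3(BJ)/def2-TZVP by 6.2 kcal/mol; this step is itself among the 60 steps counted.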